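In the drawing `[CH:3]#[N+:7][NH-:4].COC[C:5]#[N:8]>>COC[c:5]1[nH:4][n:7][cH:3][n:8]1`, one hydrogen sits on C3, one hydrogen on N4 and a methoxymethyl group on C5, and N8 is the bare end of the cyano group. As drawn, from left to right, this step is a 1,3-dipolar cycloaddition of a nitrile imine to a cyano group. On the left stand two molecules. `[CH:3]#[N+:7][NH-:4]` is the parent nitrile imine, a chain of C3, N7 and N4, drawn with a triple bond C3-N7, a positive charge on N7 and a negative charge on N4. `COC[C:5]#[N:8]` is methoxyacetonitrile, whose cyano group is the triple bond N8-C5. On the right stands one molecule, `COC[c:5]1[n:8][cH:3][n:7][nH:4]1`, a triazole whose five-membered ring runs C5, N4, N7, C3, N8 and back to C5. Two bonds are new on this side: C3-N8 joins the carbon end of the chain to the cyano nitrogen, and N4-C5 joins the nitrogen end of the chain to the cyano carbon. Both triple bonds of the left side are gone as drawn, and each of their atom pairs now stands in the ring. The formal charges on N7 and N4 are gone as well. Throughout this class two molecules become one; both reaction energies are differences between the separate, relaxed molecules of the two sides, product side less reactant side; a single level serves throughout, B3LYP-D3(BJ)/def2-SVP in the gas phase, for geometries and harmonic frequencies too; free energies are for ideal gases at 298.15 K, each species at 1 atm. This step's reaction energy: -84.5 kcal/mol in electronic energy, -66.1 kcal/mol in free energy; the correction is +18.4 kcal/mol. +13.6 kcal/mol is the entropy term by itself: two freely moving molecules have become one, which trades translation and rotation for vibration; the remaining +4.8 kcal/mol of the correction comes from zero-point energy and thermal enthalpy. Across all classes, over 22,021 computed steps in which two molecules become one (none larger than 28 non-hydrogen atoms), the median of the corrections is +18.1 kcal/mol and four in five fall between +16.1 kcal/mol and +19.7 kcal/mol; for a similar step of a class not counted here: add 18.1 kcal/mol to its electronic reaction energy; margin 2.0 kcal/mol. That margin comes from the classes counted, most of them cycloadditions, and does not hold for every class: many steps that join two molecules add only about 15 kcal/mol. In this class by itself 63 steps are counted: a median correction of +19.5 kcal/mol, with four in five from +18.5 kcal/mol to +20.3 kcal/mol; this step's own correction lies under that range. For a further step of the class: add 19.5 kcal/mol to its electronic reaction energy to obtain the one in free energy; margin 1.0 kcal/mol, that range's farthest reach from its median; it is the correction's spread that the margin measures: how accurate the reaction energy is at this level is another matter. The coarser rule, worked on this step, gives -66.4 kcal/mol where the calculation has -66.1 kcal/mol: 0.3 kcal/mol apart, inside the coarser rule's margin of 2.0 kcal/mol. With the class known, -84.5 kcal/mol plus 19.5 kcal/mol comes to -65.0 kcal/mol, which leaves 1.1 kcal/mol to the computed -66.1 kcal/mol, outside the class's margin of 1.0 kcal/mol; here the coarser rule comes nearer.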